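As drawn, the azide `N#CC[N:4]=[N+:1]=[N-:7]` carries a cyanomethyl group on N4, while N7 is the free end of the three-nitrogen chain. In the alkene `C/[CH:3]=[CH:8]/[N+](=O)[O-]`, C3 bears a methyl group and C8 bears the nitro group. The new bonds are N4-C3 and N7-C8, and with them a five-membered ring closes, giving `C[C@H:3]1[N:4](CC#N)[N:1]=[N:7][C@@H:8]1[N+](=O)[O-]`.

From these structures, the forecaster reasoned that N4 is the nucleophilic end of the azide and that C3 is the electron-poor end of the alkene. It reasoned that the pairing of ends as given is therefore the electronically suited one. The cyanomethyl group was expected to weaken the leading orbital interaction somewhat, but the nitro group was expected to make the alkene a very good acceptor. The methyl group on C3 should, in the forecaster's view, oppose that help only slightly. The forecaster concluded that the step should be fairly easy for an azide addition. For the reaction energy, the forecaster argued that two new single bonds would outweigh the multiple-bond character given up in alkene and azide. It thought that the lost conjugation between alkene and nitro group would cost a small amount.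

A convention comes ahead of any energy: barriers are counted from the separated molecules; unless something else is named they are given in electronic energy, in the gas phase, at ωB97M-V/def2-TZVP//B3LYP-D3(BJ)/def2-SVP. For this saddle point the calculation gives a barrier of 16.8 kcal/mol in electronic energy above the separated molecules at ωB97M-V/def2-TZVP//B3LYP-D3(BJ)/def2-SVP in the gas phase. The blind forecast of 15.0 kcal/mol for the barrier in electronic energy above the separated molecules at ωB97M-V/def2-TZVP//B3LYP-D3(BJ)/def2-SVP in the gas phase came out 1.8 kcal/mol too low, which counts as a hit. On the energy of the ring closure as a whole, the blind forecast of -30.0 kcal/mol for the reaction energy in electronic energy between the separate, relaxed molecules of the two sides at ωB97M-V/def2-TZVP//B3LYP-D3(BJ)/def2-SVP in the gas phase came out 1.1 kcal/mol too low, which counts as a hit.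

The starting point of the count is the next matter. Taking the complex as zero, the same saddle point shows a barrier of 22.4 kcal/mol in electronic energy above the complex of the two partners at ωB97M-V/def2-TZVP//B3LYP-D3(BJ)/def2-SVP in the gas phase. At the level of the geometry itself, counted from the complex of the two partners the barrier in electronic energy at B3LYP-D3(BJ)/def2-SVP in the gas phase is 7.9 kcal/mol higher than counted from the separated molecules. One caution: in a basis of this size each partner borrows the other's basis functions once the two are close, which lowers the complex and the transition state by a few kcal/mol against the separated molecules (basis-set superposition).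

There remains the level of theory, with the structures left unchanged: on the geometries optimised at B3LYP-D3(BJ)/def2-SVP, the saddle point's and those of the minima on both sides, the barrier in electronic energy above the separated molecules in the gas phase comes to 11.5 kcal/mol at B3LYP-D3(BJ)/def2-SVP, 15.1 kcal/mol at M06-2X/6-311+G(d,p), 14.8 kcal/mol at PBE0-D3(BJ)/def2-TZVP, 16.3 kcal/mol at ωB97X-D/6-311+G(d,p) and 16.8 kcal/mol at ωB97M-V/def2-TZVP. Two of the shifts may be quoted singly. Set against B3LYP-D3(BJ)/def2-SVP, PBE0-D3(BJ)/def2-TZVP//B3LYP-D3(BJ)/def2-SVP raises the barrier, counted from the separated molecules, by 3.3 kcal/mol, both in electronic energy in the gas phase. Set against B3LYP-D3(BJ)/def2-SVP, ωB97X-D/6-311+G(d,p)//B3LYP-D3(BJ)/def2-SVP raises the barrier, counted from the separated molecules, by 4.8 kcal/mol, both in electronic energy in the gas phase.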